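Which groups sit on the reacting atoms? Read the step with me as it is drawn: `C[C:4](C)=[S+:3][O-:7].C[C:8]#[C:5]c1ccccc1F>>C[C:4]1(C)[S:3][O:7][C:8](C)=[C:5]1c1ccccc1F`. The step drawn here, read from left to right, is a 1,3-dipolar cycloaddition of a sulfine (a thiocarbonyl oxide) to an alkyne. On the left you have two molecules. One, `C[C:4](C)=[S+:3][O-:7]`, is the sulfine: C4 carries two methyl groups and a double bond to S3, S3 bears a formal positive charge, and O7, bonded to S3, bears a formal negative charge. The other, `C[C:8]#[C:5]c1ccccc1F`, is the alkyne, with C8 and C5 joined by the triple bond. What sits at each end of that triple bond? C8 carries a methyl group. C5 carries a phenyl ring, and that ring has a fluorine on the carbon next to the one bonded to C5. On the right you have one molecule, `C[C:8]1=[C:5](c2ccccc2F)[C:4](C)(C)[S:3][O:7]1`, with a ring of five atoms: one sulfur, one oxygen and three carbons. Which bonds are new? C4-C5 forms, joining the sulfine carbon to the alkyne carbon that bears the aryl ring. O7-C8 forms, joining the sulfine oxygen to the alkyne carbon that bears the methyl group. Which bonds are gone? No drawn bond breaks. C4-S3 drops to a single bond, and C5-C8 drops to a double bond. And the charges? The product, as drawn, carries no formal charge on S3 or O7. A reaction energy is the difference between the separate, relaxed molecules of the two sides; the comparison is of electronic energies in the gas phase; only the level of the energy changes: the geometries are those of B3LYP-D3(BJ)/def2-SVP. This step's reaction energy reads -45.7 kcal/mol at B3LYP/def2-SVP and -57.0 kcal/mol at B3LYP-D3(BJ)/def2-SVP, a shift of -11.3 kcal/mol. In this class, with 679 steps counted, the shift has its median at -8.7 kcal/mol; -10.6 kcal/mol to -6.5 kcal/mol holds eight of ten; among those counted, this step lies under that span. Given a further step of the class, its reaction energy at B3LYP/def2-SVP less 8.7 kcal/mol stands for the one at B3LYP-D3(BJ)/def2-SVP; the margin is 2.2 kcal/mol (how far the span above reaches from its median); the margin tells how well the one level can stand in for the other in this class, not how accurate either is. This step by the rule: -45.7 kcal/mol less 8.7 kcal/mol comes to -54.4 kcal/mol; the value computed at B3LYP-D3(BJ)/def2-SVP is -57.0 kcal/mol; 2.6 kcal/mol apart, outside the margin. Oxidised sulfur needs a larger basis than def2-SVP. B3LYP-D3(BJ)/def2-SVP puts this step's reaction energy too low: on the same geometries ωB97M-V/def2-TZVP gives -47.8 kcal/mol.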